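A: Take the groups around the reacting atoms in `C[Si:7](C)(C)[N:4](c1ccccc1F)[CH:1]=[O:5]>>C[Si:7](C)(C)[O:5]/[CH:1]=[N:4]/c1ccccc1F`. On the left, N4 carries the trimethylsilyl group through Si7, the ortho-fluorophenyl ring and C1, and C1 is double-bonded to O5. On the right, Si7 sits on O5 and C1 is double-bonded to N4.

B: Then which bonds must change?

A: Si7-O5 forms, Si7-N4 breaks, N4-C1 rises to a double bond and C1-O5 drops to a single bond. The step drawn here, read from left to right, is a 1,3-shift of a silyl group from nitrogen to oxygen.

B: What would one expect from the structures alone?

A: The forecaster pictured Si7 bridging N4 and O5 in a cyclic arrangement. The forecaster thought that O5 would carry appreciable negative character. It reasoned that silicon would tolerate five neighbours, so that O5 could begin bonding to Si7 before N4 released it. The forecaster concluded that Si7-O5 would change before Si7-N4. It argued that the aryl group would make N4 a better leaving partner, and it expected conjugation of the new carbon-nitrogen double bond with the ring to stabilise the product side. The forecaster judged that these effects would keep the transition state central. The forecaster argued that no intermediate was possible, and it expected a path of a single stage. The forecaster assumed that a shift through such an arrangement would demand a barrier above a simple rotation and below bond homolysis.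

B: Which conventions apply to the numbers?

A: Barriers are counted from the minimum at the reactant end of the path; unless something else is named they are given in electronic energy, in the gas phase, at B3LYP-D3(BJ)/def2-SVP. By bond order is meant the Wiberg bond order in the IAO basis, by charge the IAO charge.

B: Where do Si7-O5 and Si7-N4 stand on the climb?

A: In the calculation, at 2% of the stretch of the path in which the bonds change the electronic energy at B3LYP-D3(BJ)/def2-SVP in the gas phase is 10.2 kcal/mol above the minimum at the reactant end of the path, with Si7-O5 at 2.62 Å (bond order 0.07), Si7-N4 at 1.88 Å (0.69).

B: Where does the transition state lie?

A: The transition state lies at 39% of the stretch of the path in which the bonds change. The blind forecast that the transition state would be central holds: judged by how far the bond changes have come, the transition state is central.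

B: How high is it?

A: In the calculation, the climb comes out as a 21.1 kcal/mol barrier in electronic energy above the minimum at the reactant end of the path at B3LYP-D3(BJ)/def2-SVP in the gas phase. Computed beside it is a 19.1 kcal/mol barrier in electronic energy above the minimum at the reactant end of the path at ωB97M-V/def2-TZVP//B3LYP-D3(BJ)/def2-SVP in the gas phase. The blind forecast of 25.0 kcal/mol for the barrier in electronic energy above the minimum at the reactant end of the path at B3LYP-D3(BJ)/def2-SVP in the gas phase was 3.9 kcal/mol too high.

B: Do Si7-O5 and Si7-N4 change together or one after the other?

A: Si7-O5 is half changed at 37% of the stretch of the path in which the bonds change, and Si7-N4 is half changed at 45% of that stretch. The blind forecast that Si7-O5 would change before Si7-N4 along the path has the numbers leaning in its favour: they put Si7-O5 ahead, though not by enough on every measure for a firm call.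

B: And the shape of the whole path?

A: The forecast that the path would run in one stage holds: the path has a single stage.

B: Where do Si7-O5 and Si7-N4 stand past the saddle?

A: Then at 99% of the stretch of the path in which the bonds change the electronic energy at B3LYP-D3(BJ)/def2-SVP in the gas phase is 8.7 kcal/mol above the minimum at the reactant end of the path, with Si7-O5 at 1.76 Å (bond order 0.66), Si7-N4 at 2.67 Å (0.07). At 99% of that stretch the path is not yet at its end: the energy there lies 4.7 kcal/mol above the minimum at the product end of the path. The calculation gives a reaction energy in electronic energy between the minima at the two ends of the path at B3LYP-D3(BJ)/def2-SVP in the gas phase that comes to 4.0 kcal/mol.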